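What happens, bond by bond, in the step `Fc1ccccc1[C:8]([O:2][CH2:3][C:6]#[CH:9])=[CH2:5]>>Fc1ccccc1[C:8](=[O:2])[CH2:5][CH:9]=[C:6]=[CH2:3]`?

C8 carries three groups as drawn: a phenyl ring with fluorine on the ring carbon next to the point of attachment, the methylene end C5 through a double bond, and O2. O2 joins C8 to the methylene carbon C3, and C3 bears C6, which is triple-bonded to C9, an alkyne end with one hydrogen.

The step drawn here, read from left to right, is a propargyl Claisen-type [3,3]-sigmatropic rearrangement to an allene.

The molecule on the left, `[CH:9]#[C:6][CH2:3][O:2][C:8](=[CH2:5])c1ccccc1F`, is a propargyl ether of an enol; the molecule on the right, `[CH2:3]=[C:6]=[CH:9][CH2:5][C:8](=[O:2])c1ccccc1F`, is an aryl ketone with an allene at the end of its chain. Between them, C5-C9 forms and O2-C3 breaks, and the reacting atoms make a ring of six atoms at the transition state. C8-O2 rises to a double bond, the carbonyl of the ketone, and C5-C8 drops to a single bond. C3-C6 rises to a double bond, and C6-C9 is a double bond on the product side where a triple bond stood. On the product side, C5 is a methylene carbon between C8 and C9, C9 bears one hydrogen, C6 is the middle carbon of the allene, and C3 is its methylene end.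

The energies are electronic, in the gas phase; a reaction energy is the difference between the reactant and the product, each at its lowest located minimum; the geometries come from B3LYP-D3(BJ)/def2-SVP and stay the same at both levels. This step's reaction energy reads -28.4 kcal/mol at B3LYP/def2-SVP and -28.5 kcal/mol at B3LYP-D3(BJ)/def2-SVP; that is a shift of -0.1 kcal/mol. Over 197 counted steps of this class, shifts run from -3.2 kcal/mol to -0.1 kcal/mol in eight cases of ten, with a median of -1.7 kcal/mol; among those counted, this step lies at the upper end of that span. Given a further step of the class, the reaction energy at B3LYP-D3(BJ)/def2-SVP is estimated as the one at B3LYP/def2-SVP less 1.7 kcal/mol, give or take 1.6 kcal/mol, as far as that span reaches from the median; that margin is on the change of level alone. On this step: -28.4 kcal/mol less 1.7 kcal/mol gives -30.1 kcal/mol, where B3LYP-D3(BJ)/def2-SVP gives -28.5 kcal/mol, 1.6 kcal/mol away, inside the margin.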